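Bonds to make and break, straight off the drawing `CC[S:5]([CH2:2][CH3:4])=[N:1]C(=O)C(OC)OC>>[CH2:4]=[CH2:2].CC[S:5][NH:1]C(=O)C(OC)OC`: H4-N1 forms, while H4-C4 and C2-S5 break. The step drawn here, read from left to right, is a syn elimination of a sulfilimine over five centres, the nitrogen taking the beta hydrogen, giving an alkene and a sulfenamide. Left side first. The reactant has sulfur S5 carrying two ethyl groups and a double bond to N1. One of those ethyl groups is the reacting one: C2 is its methylene carbon, bonded to S5, and C4 is its methyl carbon, which holds H4. N1 carries an acyl group, a carbonyl carbon joined to a carbon with two methoxy groups and one hydrogen, and N1 has no hydrogen on this side. The right side has two molecules. One is ethene, just C4 and C2 with two hydrogens each, and C4-C2 rises to a double bond. The other is the sulfenamide, where S5 has one ethyl group and a single bond to N1, and N1 holds the former H4 and the acyl group. S5 has three neighbours in the reactant and two in the product. N1 has two neighbours in the reactant and three in the product. The two levels differ in how the energy is computed, not in the structures: the geometries are those of B3LYP-D3(BJ)/def2-SVP; each reaction energy is taken between the separate, relaxed molecules of the two sides; the energies are electronic, in the gas phase. This step's reaction energy is -11.1 kcal/mol at B3LYP/def2-SVP and -5.7 kcal/mol at B3LYP-D3(BJ)/def2-SVP; that is a shift of +5.4 kcal/mol. Over 95 counted steps of this class, shifts run from +5.5 kcal/mol to +9.0 kcal/mol in eight cases of ten, with a median of +6.2 kcal/mol; this step, one of those counted, lies under that span. With a further step of this class in hand, its reaction energy at B3LYP/def2-SVP plus 6.2 kcal/mol stands for the one at B3LYP-D3(BJ)/def2-SVP, allowing 2.8 kcal/mol, as far as that span reaches from the median; such a margin covers the move from one level to the other and says nothing of the error left at the second. Worked on this step, -11.1 kcal/mol plus 6.2 kcal/mol makes -4.9 kcal/mol; the calculation at B3LYP-D3(BJ)/def2-SVP has -5.7 kcal/mol, 0.8 kcal/mol away, inside the margin; without the median shift the two values lie 5.4 kcal/mol apart; since the margin is the span's longer side, a step beyond the end nearer the median can still lie inside it.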